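What is attached to the reacting atoms, before anything else is claimed? The azide common to both members is `N#CC[N:5]=[N+:2]=[N-:7]`: its end atoms are N5 and N7, and N5 carries a methylene bearing the cyano group. The alkyne of the benzyl member is `[CH:8]#[C:9]CCc1ccccc1`, with a hydrogen on C8 and a methylene on C9. The alkyne of the 4-acetylphenyl member is `[CH:8]#[C:9]Cc1ccc(C(C)=O)cc1`, again with a hydrogen on C8 and a methylene on C9. Both members join azide to alkyne through two new bonds, N5-C8 and N7-C9. The one change sits on the methylene attached to C9: it bears a benzyl group in one member and a 4-acetylphenyl group in the other. That change touches neither C8 nor C9, and it touches no atom of the azide.

How much should a group at that distance matter? The forecaster reasoned that neither ring is conjugated with the triple bond. It expected any electronic influence to pass through saturated carbons and to be weak. The forecaster argued that the acetyl group would withdraw electrons slightly and raise the barrier a little. It expected the benzyl member to have the marginally lower barrier, with the two effectively the same.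

Unless something else is named, an energy here is an electronic energy at ωB97M-V/def2-TZVP on geometries from B3LYP-D3(BJ)/def2-SVP in the gas phase and a barrier is counted from the complex of the two partners. The blind forecast that the two barriers would come out about the same does not hold: the barrier in electronic energy above the complex of the two partners at ωB97M-V/def2-TZVP//B3LYP-D3(BJ)/def2-SVP in the gas phase for the benzyl member, 27.1 kcal/mol, is higher than that for the 4-acetylphenyl member, 24.6 kcal/mol. On the size of the gap, the blind forecast of 0.4 kcal/mol for the gap between the two barriers in electronic energy above the complex of the two partners at ωB97M-V/def2-TZVP//B3LYP-D3(BJ)/def2-SVP in the gas phase came out 2.1 kcal/mol too small. Put as one figure for the change of group, the barrier in electronic energy above the complex of the two partners at ωB97M-V/def2-TZVP//B3LYP-D3(BJ)/def2-SVP in the gas phase of the 4-acetylphenyl member lies 2.5 kcal/mol below that of the benzyl member.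

What do the two transition states look like? Bond orders are Wiberg bond orders in the IAO basis and charges are IAO charges, at B3LYP-D3(BJ)/def2-SVP. How far has each new bond come? At the transition state of the benzyl member, N5-C8 and N7-C9 are about equally far along, and N7-C9 and N5-C8 are about equally far along at the transition state of the 4-acetylphenyl member. On the position along the path, the transition state is early in both members. The two members are about the same in the share of its change in bond order that N5-C8 has made, the share of its change in bond order that N7-C9 has made, the charge on N5, the charge on C8 and the charge on C9, all at the transition state.

That leaves N7, the azide end that bonds to C9. The calculation puts N7 with a charge of -0.12 e at the transition state of the benzyl member, beside N7 with a charge of -0.14 e at the transition state of the 4-acetylphenyl member.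

Where does the step end? The reaction energy in electronic energy between the minima at the two ends of the path at ωB97M-V/def2-TZVP//B3LYP-D3(BJ)/def2-SVP in the gas phase for the benzyl member, -63.8 kcal/mol, is higher than that for the 4-acetylphenyl member, -69.1 kcal/mol.

How much hangs on the level? The functional used for the geometries comes to a barrier for the benzyl member of 23.1 kcal/mol in electronic energy above the complex of the two partners at B3LYP-D3(BJ)/def2-SVP in the gas phase. Beside it stands a barrier for the 4-acetylphenyl member of 20.5 kcal/mol in electronic energy above the complex of the two partners at B3LYP-D3(BJ)/def2-SVP in the gas phase.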